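`COc1c(cccc1)N1CCN(CC1)[CH2:4][c:10]1cc[cH:8][n:7]1-[c:5]1[cH:6]ccc[c:1]1C(F)([F:2])F` From the methoxy group at one end, the path runs across a benzene ring to the adjacent ring carbon, enters a piperazine ring through its nitrogen, and leaves through the opposite nitrogen to a methylene carbon. That methylene carbon sits on C10 of a pyrrole ring, whose nitrogen N7 carries another benzene ring through C5. The moving part is the N7-C5 bond, with the pyrrole ring on one side and the benzene ring on the other. The motion is a biaryl-type turn through the plane. Next to the axis, C8 bears a hydrogen, C10 bears a methylene carbon, C6 bears a hydrogen and C1 bears a trifluoromethyl group. At the saddle point C10 faces C6 and C8 faces C1.

The forecaster began from the idea that a pyrrole and a benzene ring joined through nitrogen, left alone, would gain a little from conjugation and sit only moderately twisted. Here each ring carried a bulky group beside the bond, and the forecaster judged the specified crossing the less hindered of the two possible flat forms, with those groups on opposite sides. The contact of the fluorines with H8 seemed the harder of the pair, and the forecaster pictured a strained crossing with splayed angles, buckled rings and a trifluoromethyl group rotated out of the way. The pyrrole ring was taken to hold its substituents further back than a benzene ring would, which pulled the estimate well below that of a comparable biaryl with substituents at both ortho positions. The forecaster then summed the two contacts, treated the conjugation lost at the start as negligible, and allowed only a little for what the flat form regained. At the start the rings were judged to stand almost at right angles, kept from the exact value by the unequal groups and by weak contacts from the side arm.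

The source of both geometries and energies is a neural network potential named OrbMol v2. The first test of the forecast lies in the orientation of the two rings along the path. In the first minimum the angle between the two ring planes is about 70°, at the saddle point 2°, in the second minimum about 85°. On the twist at the start the forecaster named 78°, which is about 8° too wide. The dihedral angle C10-N7-C5-C1 is -178° in the transition structure. The bond that carries the motion comes next. N7-C5 passes from 1.42 Å in the first minimum to 1.43 Å in the transition state and to 1.43 Å in the second minimum. The potential approximates ωB97M-V/def2-TZVPD. The ring angle at the aryl end of the bond tests the picture of a splayed crossing. At the transition state the angle N7-C5-C6 comes to 117°; it is 118° in the first minimum and 119° in the second minimum. Each edge of the passage then has its own pair of atoms. On the edge where C10 faces C6, the closest contact at the saddle point is H4···H6 at 1.95 Å. Where C8 passes C1, the nearest approach is H8···F2 at 2.06 Å. The energies complete the account. Counting starts at the first minimum, in gas-phase electronic energy. The passage crosses a saddle point 16.8 kcal/mol above the start. A single starting conformer underlies the barrier. On the barrier the forecaster offered 13.0 kcal/mol, which is 3.8 kcal/mol too low. The end lies at 0.4 kcal/mol against the start, which counts as level. Only this passage was computed, not the one that brings C10 past C1.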